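A: In `CCCC(=O)[N:2]1[CH:5]=[CH:8][CH2:6]1>>CCCC(=O)/[N:2]=[CH:5]/[CH:8]=[CH2:6]`, an acyl group sits on N2, with its carbonyl carbon bonded directly to the ring nitrogen. The neighbours of N2 in the ring are C5, which carries one hydrogen, and C6, a methylene carbon with two. C5 and C8 share the ring double bond.

B: How big is the ring, and what else is attached to it?

A: The ring as drawn has four atoms, and only hydrogens sit on its carbons.

A: As drawn, from left to right, this step is a ring opening of N-acyl-2-azetines to N-acyl-1-azadienes.

B: Which bonds have to change?

A: One bond breaks, N2-C6, and no bond forms between atoms that were apart. In the drawn product, N2-C5 rises to a double bond, C8-C6 rises to a double bond, and C5-C8 drops to a single bond.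

B: Then several things are open. What length does N2-C6 have at the transition state, where do the other bonds stand there, and does N2 take up electrons as it parts from C6?

A: Start with the length. The optimised structures have N2-C6 at 1.48 Å at the reactant end of the path and N2-C6 at 2.05 Å at the transition state.

B: And in terms of bonding?

A: By bond order is meant the Wiberg bond order in the IAO basis, by charge the IAO charge, at B3LYP-D3(BJ)/def2-SVP. On that count the calculation has N2-C6 with a bond order of 0.56 at the transition state. N2-C6 has made 46% of its change in bond order.

B: What about the chain that runs from N2 through C5 and C8 to C6?

A: Along that chain the saddle point has N2-C5 with a bond order of 1.39, C8-C6 with a bond order of 1.33 and C5-C8 with a bond order of 1.51.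

B: Where does this point lie between the two ends, and what is the shape of the path?

A: The transition state is central, and the path runs in one stage.

B: Now the electrons. Does N2 gain charge, and what happens at the other end of the breaking bond?

A: The path has -0.16 e on N2 at the reactant end of the path and -0.25 e on N2 at the transition state. At the carbon end it has -0.12 e on C6 at the reactant end of the path and -0.11 e on C6 at the transition state.

B: How high is the climb to that saddle point?

A: What follows is electronic energy at ωB97M-V/def2-TZVP on geometries from B3LYP-D3(BJ)/def2-SVP in the gas phase, with each barrier counted from the reactant at its lowest located minimum, wherever nothing else is named. The calculation gives a barrier of 37.6 kcal/mol at ωB97M-V/def2-TZVP//B3LYP-D3(BJ)/def2-SVP in the gas phase, in electronic energy, above the reactant at its lowest located minimum.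

B: And where does the step end, once the open-chain product is reached?

A: The step closes with a -12.3 kcal/mol reaction energy at ωB97M-V/def2-TZVP//B3LYP-D3(BJ)/def2-SVP in the gas phase, in electronic energy, between the reactant and the product, each at its lowest located minimum.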